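What has to be made here, and what has to be broken? The drawing says that much: `C[C:8]#[N+:4][C-:6](C(F)(F)F)[C:2](C)=[O:1]>>C[c:8]1[n:4][c:6](C(F)(F)F)[c:2](C)[o:1]1`. The step drawn here, read from left to right, is a ring closure of a C-acyl nitrile ylide to an oxazole.

One bond forms, C8-O1, and it joins the carbonyl oxygen O1 to C8, the carbon that carries a methyl group. That closes a five-membered ring of O1, C8, N4, C6 and C2. No drawn bond breaks outright, yet the bonding around the ring has to be rewritten. C2-O1 drops to a single bond. C6-C2, the link between the carbon with the formal minus charge and the carbonyl carbon, rises to a double bond. C8-N4, drawn triple on the left, stands as a ring bond on the right. The formal charges on N4 and C6 are gone in the product, while the trifluoromethyl group stays on C6 and the methyl group on C2.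

What does the drawing leave open? It holds no energy. How high is the barrier to this closure? How far does that number differ from level to level? And what separates the two ends of the step?

The ground has to be fixed next. The saddle point and the minima on both sides were optimised at B3LYP-D3(BJ)/def2-SVP in the gas phase, and every other level here is a single point on those geometries. What follows is electronic energy at B3LYP-D3(BJ)/def2-SVP in the gas phase wherever nothing else is named, with each barrier counted from the reactant at its lowest located minimum.

Before any barrier is trusted, what does another basis set do with the same functional? Going from B3LYP-D3(BJ)/def2-SVP to B3LYP-D3(BJ)/6-31G(d)//B3LYP-D3(BJ)/def2-SVP, in electronic energy in the gas phase, moves the barrier, counted from the reactant at its lowest located minimum, by 0.4 kcal/mol, which counts as about the same. And what does a change of functional and basis set at once do? Going from B3LYP-D3(BJ)/def2-SVP to M06-2X/6-311+G(d,p)//B3LYP-D3(BJ)/def2-SVP, in electronic energy in the gas phase, moves the barrier, counted from the reactant at its lowest located minimum, by 0.3 kcal/mol, which counts as about the same.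

Now the barriers themselves can be asked for. On the geometry's own level, closing C8-O1 meets a barrier of 1.2 kcal/mol in electronic energy above the reactant at its lowest located minimum at B3LYP-D3(BJ)/def2-SVP in the gas phase. The first single point gives a barrier of 0.8 kcal/mol in electronic energy above the reactant at its lowest located minimum at B3LYP-D3(BJ)/6-31G(d)//B3LYP-D3(BJ)/def2-SVP in the gas phase. The second single point gives a barrier of 0.9 kcal/mol in electronic energy above the reactant at its lowest located minimum at M06-2X/6-311+G(d,p)//B3LYP-D3(BJ)/def2-SVP in the gas phase.

That leaves the two ends of the step. What lies between the ylide and the oxazole? The geometry's own level returns a reaction energy in electronic energy between the separate, relaxed molecules of the two sides at B3LYP-D3(BJ)/def2-SVP in the gas phase that comes to -41.0 kcal/mol. For the same closure, the first single point returns a reaction energy in electronic energy between the separate, relaxed molecules of the two sides at B3LYP-D3(BJ)/6-31G(d)//B3LYP-D3(BJ)/def2-SVP in the gas phase that comes to -43.0 kcal/mol. The second single point returns a reaction energy in electronic energy between the separate, relaxed molecules of the two sides at M06-2X/6-311+G(d,p)//B3LYP-D3(BJ)/def2-SVP in the gas phase that comes to -45.8 kcal/mol.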